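Question: in the step `C=C[C:9]#[N+:1][O-:8].C1COC([C:3]#[N:2])O1>>C=C[c:9]1[n:1][o:8][c:3](C2OCCO2)[n:2]1`, which bonds are made and broken, what barrier do two calculations give it, and what is to be allowed for on a next step of its class?

As drawn, from left to right, this step is a 1,3-dipolar cycloaddition of a nitrile oxide to a nitrile.

C9-N2 and O8-C3 are the two bonds to be made, and no bond breaks outright. C9-N1 and N2-C3, each a triple bond in the reactants, each drop to a double bond in the ring of the product. The left-hand molecule, `C=C[C:9]#[N+:1][O-:8]`, has three atoms in a row at its reacting end: C9, N1 and O8. C9 carries the triple bond to N1 and a vinyl group as its one substituent, and the vinyl group takes no part in the bond changes as drawn. N1 carries the formal positive charge, and O8, bonded to N1 alone, carries the formal negative charge. The right-hand molecule, `[N:2]#[C:3]C1OCCO1`, has no formal charge: C3 is triple-bonded to N2, N2 is terminal, and C3 carries a dioxolane ring. That ring has five members, two oxygens and three carbons, and it is attached through the carbon between the two oxygens, which also bears one hydrogen. C9 thus meets N2, and O8 meets C3: the carbon of the nitrile oxide joins the nitrogen of the nitrile, and the oxygen of the nitrile oxide joins the carbon of the nitrile. The product, `C=C[c:9]1[n:1][o:8][c:3](C2OCCO2)[n:2]1`, has a new five-membered oxadiazole ring, closed by C9-N2 and O8-C3, with no formal charge; C9 bears the vinyl group and C3 bears the dioxolane ring.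

Counted from the separated molecules: electronic energies, gas phase, geometries from B3LYP-D3(BJ)/def2-SVP throughout. -3.2 kcal/mol: by so much this step's barrier moves from M06-2X/def2-TZVP, 14.5 kcal/mol, to ωB97M-V/def2-TZVP, 11.3 kcal/mol. Eight of ten of the 56 steps of its class computed alike show a move between -3.3 kcal/mol and -2.1 kcal/mol, with a median of -2.9 kcal/mol: this step lies inside that span. In eight of ten or more of these steps the class's median, added to the barrier at M06-2X/def2-TZVP, gave the barrier at ωB97M-V/def2-TZVP to within 0.8 kcal/mol: on a next step of the class computed alike allow for that much. On this step itself 14.5 kcal/mol with the median added gives 11.6 kcal/mol, 0.3 kcal/mol from the 11.3 kcal/mol at ωB97M-V/def2-TZVP: within that allowance; without the median added the miss is 3.2 kcal/mol; this step is itself among the 56 steps counted.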